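Across `Fc1ccc([C:3](=[O:1])[SiH3:5])cc1>>Fc1ccc([C:3][O:1][SiH3:5])cc1`, Si5-O1 forms. Si5-C3 breaks. As drawn, from left to right, this step is a 1,2-shift of silicon from carbon to oxygen in an acylsilane. Three atoms carry all the changes: C3, O1 and Si5. The reactant, `[O:1]=[C:3]([SiH3:5])c1ccc(F)cc1`, is built around the carbonyl carbon C3, which has three neighbours as drawn. One is the doubly bonded oxygen O1, another is the silicon Si5, and the third is a carbon of a benzene ring. That ring has a fluorine atom at the position para to the carbon joined to C3, and its other four ring positions bear hydrogen. Si5 carries three hydrogens and has C3 as its fourth neighbour. O1 is bonded to C3 alone and carries no other substituent. Every atom is formally neutral as drawn. One molecule enters the step and one molecule leaves it, and no second partner takes part. The silyl group is the one group that changes its point of attachment. The fluorinated ring remains attached to C3 on both sides of the reaction, and its own bonds stay as drawn. In the product, `Fc1ccc([C:3][O:1][SiH3:5])cc1`, Si5-O1 is the new bond. C3-O1 drops to a single bond. O1 now bears C3 and Si5, and Si5 has O1 as its fourth neighbour. C3 now bears just two neighbours, O1 and the ring, and is drawn as an uncharged carbene carbon. Both barriers are electronic energies in the gas phase, counted from the reactant at its lowest located minimum, on geometries from B3LYP-D3(BJ)/def2-SVP. The barrier of this step: 33.3 kcal/mol at B3LYP/def2-SVP; 34.6 kcal/mol at B3LYP-D3(BJ)/def2-SVP; the move, +1.3 kcal/mol. Among the 81 steps of its class computed alike the median move is +1.3 kcal/mol; between +0.6 kcal/mol and +2.1 kcal/mol lie eight of ten: this step lies inside that span. The barrier at B3LYP/def2-SVP with the class's median added came within 0.8 kcal/mol of the barrier at B3LYP-D3(BJ)/def2-SVP in eight of ten or more of these steps: allow for as much on a next step of the class. On this step itself 33.3 kcal/mol with the median added gives 34.6 kcal/mol, 0.0 kcal/mol from the 34.6 kcal/mol at B3LYP-D3(BJ)/def2-SVP: within that allowance; without the median added the miss is 1.3 kcal/mol; this step is one of the 81 steps counted.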